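The formyl member: `CC[N:6]=[N+:8]=[N-:7].C[C:5](C=O)=[CH2:1]>>CC[N:6]1[N:8]=[N:7][CH2:1][C@@:5]1(C)C=O`. The methylsulfonyl member: `CC[N:6]=[N+:8]=[N-:7].CS(=O)(=O)[C:5](C)=[CH2:1]>>CC[N:6]1[N:8]=[N:7][CH2:1][C@@:5]1(C)S(C)(=O)=O`. Each of the two reactions drawn here, read from left to right, is a 1,3-dipolar cycloaddition of an azide to an alkene.

The single change: C5 carries a formyl group in the formyl member and a methylsulfonyl group in the methylsulfonyl member. Note for later: that group is bonded straight to C5, and C5 gains a bond in the reaction, so the change sits on a reacting atom. In the formyl member the atom attached to C5 is the carbonyl carbon; in the methylsulfonyl member it is the sulfur, which also carries two oxygens and a methyl group. Everything else is shared. Ethyl azide is the partner in both: the ethyl group on N6, N8 in the middle with a formal plus charge, N7 at the end with a formal minus charge. The alkene is C5-C1, with a methyl group as the second substituent on C5 and C1 a bare methylene end. Two bonds form, N6-C5 and N7-C1, in both members. No bond breaks outright as drawn: C5-C1 drops to a single bond, and N6-N8 drops to a single bond. Each product is a ring of five atoms, N6, N8, N7, C1 and C5, with a double bond between N8 and N7. N6 keeps the ethyl group, and C5 now holds N6, C1, the methyl group and the changed group.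

The two barriers have the same kind of zero: the separated molecules; all barriers here are electronic energies in the gas phase; no lower barrier is named where the two lie within 1.0 kcal/mol; each structure is the one optimised at B3LYP-D3(BJ)/def2-SVP, whatever the level of its energy. At B3LYP/def2-SVP, the formyl member has a barrier of 19.2 kcal/mol and the methylsulfonyl member one of 15.9 kcal/mol, a gap of 3.3 kcal/mol with the methylsulfonyl member as the lower. At B3LYP-D3(BJ)/def2-SVP one finds a barrier of 11.3 kcal/mol for the formyl member and of 6.1 kcal/mol for the methylsulfonyl member; the methylsulfonyl member's is the lower by 5.2 kcal/mol. The barriers move by -7.9 kcal/mol for the formyl member and by -9.8 kcal/mol for the methylsulfonyl member between B3LYP/def2-SVP and B3LYP-D3(BJ)/def2-SVP; the gap, the methylsulfonyl member's barrier less the formyl member's, goes from -3.3 kcal/mol to -5.2 kcal/mol: a move of 1.9 kcal/mol. With 490 pairs of 505 reactions of this class counted, 7.5 kcal/mol is the median size of a barrier's move and 0.6 kcal/mol that of a gap's; eight of ten gaps move by 1.3 kcal/mol or less; 267 of the pairs have a gap that is called at B3LYP/def2-SVP: at B3LYP-D3(BJ)/def2-SVP the order is kept in 218 of these, turned round in 1 and too close to call in 48; the count takes in this pair too. If a further pair of this class is in question, what the gap is at B3LYP/def2-SVP serves as the estimate at B3LYP-D3(BJ)/def2-SVP, and eight of ten stay within 1.3 kcal/mol of that; against a gap's 0.6 kcal/mol, a barrier's own median move is 7.5 kcal/mol: twice as much or more; how true either level is lies outside these numbers. This pair's own move of the gap, 1.9 kcal/mol, lies beyond the 1.3 kcal/mol that covers eight cases of ten; the pair's order holds: the methylsulfonyl member has the lower barrier at B3LYP/def2-SVP and at B3LYP-D3(BJ)/def2-SVP.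

How often such an estimate holds was counted on some computed cases of the class; for further cases it may hold less often.

The barriers are better taken from ωB97M-V/def2-TZVP, which on the same geometries gives 17.8 kcal/mol for the formyl member and 15.3 kcal/mol for the methylsulfonyl member.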